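`C/[N:6]=[CH:4]/[O:9][C:3](=O)c1ccccc1>>C[N:6]([CH:4]=[O:9])[C:3](=O)c1ccccc1`

`C/[N:6]=[CH:4]/[O:9][CH:3]=O>>C[N:6]([CH:4]=[O:9])[CH:3]=O`

The two reactions drawn here belong to one class: read from left to right, each is a Mumm rearrangement.

The single change between the two structures lies on C3: the phenyl member carries a phenyl ring there, the hydrogen member a hydrogen atom. Each reactant is an imidate with an acyl group on oxygen. A methyl group stands on N6, which is joined by a double bond to C4. C4 bears one hydrogen atom and is linked by a single bond to O9. O9 is bonded in turn to C3, the carbonyl carbon of a benzoyl group in the phenyl member and of a formyl group in the hydrogen member. In both reactions the N6-C3 bond forms and the O9-C3 bond breaks. C4-O9 rises to a double bond, and C4-N6 drops to a single bond. The varied group sits on C3 itself, the atom shared by the bond that forms and the bond that breaks. Each product is an imide, with the methyl group, the formyl carbon C4 and the acyl carbon C3 on N6: a benzamide for the phenyl member, a diformamide for the hydrogen member.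

One set of geometries, from B3LYP-D3(BJ)/def2-SVP, serves both levels; for either member a barrier is the height above the reactant at its lowest located minimum; all barriers here are electronic energies in the gas phase; a gap is called only where it is larger than 1.0 kcal/mol.

The phenyl member's barrier stands at 24.6 kcal/mol and the hydrogen member's at 23.0 kcal/mol at B3LYP/def2-SVP; the gap is 1.6 kcal/mol, and the lower barrier is the hydrogen member's.

The phenyl member comes to a barrier of 22.7 kcal/mol at B3LYP-D3(BJ)/def2-SVP, the hydrogen member to one of 22.8 kcal/mol; at 0.1 kcal/mol apart the two are too close to call.

With the change of level the phenyl member's barrier moves by -1.9 kcal/mol and the hydrogen member's by -0.2 kcal/mol; the gap, the hydrogen member's barrier less the phenyl member's, goes from -1.6 kcal/mol to +0.1 kcal/mol: a move of 1.7 kcal/mol.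

Over 136 counted pairs, made of 109 reactions of this class, a single barrier moves by a median of 1.3 kcal/mol, the gap of a pair by a median of 0.6 kcal/mol, signs left aside; eight of ten gaps keep within 1.4 kcal/mol; among the 92 pairs with a called gap at B3LYP/def2-SVP the order is the same at B3LYP-D3(BJ)/def2-SVP for 67, the other way round for none and too close to call for 25; this pair is one of those counted.

With a further pair of the class in view, what the gap is at B3LYP/def2-SVP serves as the estimate at B3LYP-D3(BJ)/def2-SVP, and 1.4 kcal/mol is what eight of ten keep within; the barriers themselves move at least twice as far: 1.3 kcal/mol in the median against 0.6 kcal/mol; how true either level is lies outside these numbers.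

Here the gap moves by 1.7 kcal/mol and so lies beyond the 1.4 kcal/mol that eight of ten keep; and the order that is called at B3LYP/def2-SVP cannot be called at B3LYP-D3(BJ)/def2-SVP.

How often such an estimate holds was counted on some computed cases of the class; for further cases it may hold less often.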